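How far along its path does the saddle point lie when this tetrazole gives up dinitrogen, and does this step go with the others of its class?

Let us begin with the groups that sit on the labelled atoms in the reaction as drawn: `COC(=O)c1ccccc1-[c:8]1[n:9][n:4][n:5](C)[n:3]1>>COC(=O)c1ccccc1[C:8]#[N+:3][N-:5]C.[N:9]#[N:4]`. The left side holds a single molecule. Its five-membered ring runs C8, N9, N4, N5, N3 and back to C8, so it holds one carbon and four nitrogens. Two of these ring atoms carry substituents: C8 carries a benzene ring, and N5 carries a methyl group. N9, N4 and N3 carry nothing beyond their ring neighbours. The benzene ring is joined to C8 through one of its carbons, and the carbon right next to that one bears the ester group, a carbonyl carbon with a methoxy group on it. That places the ester group on the carbon next but one to C8. In the ring, C8 lies between N9 and N3, and N5 lies between N4 and N3. N3 is thus the ring atom joined to both substituted atoms.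

The right side holds two molecules. One is dinitrogen, made of N9 and N4. The other keeps the benzene ring on C8 and the methyl group on N5, and its chain reads C8, N3, N5. As drawn, N3 bears a positive formal charge and N5 a negative one. The ester group stands unchanged on both sides of the arrow.

As drawn, from left to right, this step is a loss of dinitrogen from a 2,5-disubstituted tetrazole to a nitrile imine.

Now the bonds. Two bonds break: C8-N9 breaks and N5-N4 breaks. These are the ring bonds on either side of the pair N9 and N4, so that pair leaves the ring as one unit. C8-N3 is a ring bond on the left and the triple bond of the nitrile imine on the right. N4-N9 is a ring bond on the left and the triple bond of dinitrogen on the right. Of the labelled atoms, C8, N9, N4 and N5 each part from a neighbour, and N3 keeps both of its neighbours. The question now is how far the two breaking bonds have come at the saddle point, and where this step stands among the steps of its class.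

A bond's progress is the share made of its change in Wiberg bond order from end to end of the path; the energies, electronic, in the gas phase, at B3LYP-D3(BJ)/def2-SVP, count from the minimum at the reactant end of the path. 42.1 kcal/mol up to the saddle point, +17.4 kcal/mol from end to end of the path. At the saddle point C8-N9 measures 1.80 Å (bond order 0.54) and N5-N4 measures 2.12 Å (bond order 0.35). At the saddle point the two breaking bonds have come 67% of their way on the mean; its class, 74 steps computed alike, has a median of 68%, with eight of ten from 67% to 71%: this step lies at the lower edge of that span, within a point of its end. Halved at the median of their reaction energies, +20.4 kcal/mol, these steps show a median of 68% at the saddle points of the less uphill half and of 69% in the other half: within a point of each other: in this class the two halves do not part; this step is of the less uphill half. Three classes, computed alike and ordered by their median reaction energies, each with that median and, behind it, the median of how far the bonds have come at its saddle points: 258 steps of the kind a 1,3-dipolar cycloaddition of an azomethine ylide to an alkene: -43.0 kcal/mol, 27%; 195 steps of the kind a rearrangement of an isocyanide to a nitrile: -19.3 kcal/mol, 61%; this step's own class, 74 steps: +20.4 kcal/mol, 68%. Within 3 points of the median of this step's class: there lie eight of ten or more of its steps, and so much a next step of the class has to allow for.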